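In `C[N+:6](C)([C@@H:1](c1ccc(Br)cc1)[CH:9]=[CH2:4])[O-:2]>>C[N:6](C)[O:2][CH2:4]/[CH:9]=[CH:1]/c1ccc(Br)cc1` one bond has to be made, C4-O2, and one has to be broken, C1-N6. Look at the left side. N6 carries two methyl groups, O2 and C1, with a formal plus charge on N6 and a formal minus charge on O2. C1 carries the bromophenyl ring and the vinyl group, whose methylene end is C4. Alongside those two changes, C9-C1 rises to a double bond and C4-C9 drops to a single bond. On the right the molecule is neutral: O2 stays on N6 and now links it to the methylene carbon C4, while C1, a stereocentre on the left, is an alkene carbon bearing the ring.

As drawn, from left to right, this step is a [2,3]-Meisenheimer rearrangement of an allylic amine oxide.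

The saddle point and the minima on both sides of it were optimised at B3LYP-D3(BJ)/def2-SVP, in gas phase, and every other level here is a single point on those structures. A chemist planning this step wants to know how high the barrier is. What does each of the other levels give for this one saddle point? And by how much does each differ from the level that located it?

For what comes next, energies are given in electronic energy at B3LYP-D3(BJ)/def2-SVP in the gas phase, unless something else is named, and a barrier is counted from the reactant at its lowest located minimum. The starting number from the calculation is a barrier of 6.2 kcal/mol in electronic energy above the reactant at its lowest located minimum at B3LYP-D3(BJ)/def2-SVP in the gas phase. The first single point carries a barrier of 7.4 kcal/mol in electronic energy above the reactant at its lowest located minimum at B3LYP/6-31G(d)//B3LYP-D3(BJ)/def2-SVP in the gas phase. Next in the row stands a barrier of 14.9 kcal/mol in electronic energy above the reactant at its lowest located minimum at M06-2X/6-31G(d)//B3LYP-D3(BJ)/def2-SVP in the gas phase. The row continues with a barrier of 9.7 kcal/mol in electronic energy above the reactant at its lowest located minimum at PBE0-D3(BJ)/def2-TZVP//B3LYP-D3(BJ)/def2-SVP in the gas phase. It closes with a barrier of 15.3 kcal/mol in electronic energy above the reactant at its lowest located minimum at ωB97M-V/def2-TZVP//B3LYP-D3(BJ)/def2-SVP in the gas phase.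

Now the two sides of the step, the amine oxide and the neutral product. How far apart do they lie? The computed starting value is a reaction energy of -18.4 kcal/mol in electronic energy between the separate, relaxed molecules of the two sides at B3LYP-D3(BJ)/def2-SVP in the gas phase. The first single point carries a reaction energy of -22.7 kcal/mol in electronic energy between the separate, relaxed molecules of the two sides at B3LYP/6-31G(d)//B3LYP-D3(BJ)/def2-SVP in the gas phase. Next stands a reaction energy of -17.3 kcal/mol in electronic energy between the separate, relaxed molecules of the two sides at M06-2X/6-31G(d)//B3LYP-D3(BJ)/def2-SVP in the gas phase. The row continues with a reaction energy of -15.5 kcal/mol in electronic energy between the separate, relaxed molecules of the two sides at PBE0-D3(BJ)/def2-TZVP//B3LYP-D3(BJ)/def2-SVP in the gas phase. It closes with a reaction energy of -14.3 kcal/mol in electronic energy between the separate, relaxed molecules of the two sides at ωB97M-V/def2-TZVP//B3LYP-D3(BJ)/def2-SVP in the gas phase.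

Back to the barrier, since that is the number a reader carries from a paper to the planning of a reaction. How large is the gap between each level and the one that located the saddle point? Take the levels in the order used above. To begin, in electronic energy in the gas phase, the change from B3LYP-D3(BJ)/def2-SVP to B3LYP/6-31G(d)//B3LYP-D3(BJ)/def2-SVP raises the barrier, counted from the reactant at its lowest located minimum, by 1.2 kcal/mol. Next, in electronic energy in the gas phase, the change from B3LYP-D3(BJ)/def2-SVP to M06-2X/6-31G(d)//B3LYP-D3(BJ)/def2-SVP raises the barrier, counted from the reactant at its lowest located minimum, by 8.6 kcal/mol. Then, in electronic energy in the gas phase, the change from B3LYP-D3(BJ)/def2-SVP to PBE0-D3(BJ)/def2-TZVP//B3LYP-D3(BJ)/def2-SVP raises the barrier, counted from the reactant at its lowest located minimum, by 3.5 kcal/mol. Finally, in electronic energy in the gas phase, the change from B3LYP-D3(BJ)/def2-SVP to ωB97M-V/def2-TZVP//B3LYP-D3(BJ)/def2-SVP raises the barrier, counted from the reactant at its lowest located minimum, by 9.0 kcal/mol.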